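`c1cc[c:1]([O:7]/[CH:8]=[N:4]/c2cccnc2)cc1`

The bond to make is C1-N4 and the bond to break is C1-O7, in the step `c1cc[c:1]([O:7]/[CH:8]=[N:4]/c2cccnc2)cc1>>c1cc[c:1]([N:4](c2cccnc2)[CH:8]=[O:7])cc1`.

As drawn, from left to right, this step is a Chapman rearrangement.

What stands on the left? The molecule `[CH:8](=[N:4]\c1cccnc1)/[O:7][c:1]1ccccc1` is a single neutral species with two separate rings, a benzene ring and a pyridine ring. The atoms C1, O7, C8 and N4 form an open chain that runs from one ring towards the other. C1 is a ring carbon of the phenyl group, and N4 is an imine nitrogen. Three bonds separate C1 from N4 along this chain.

What stands on the right? The molecule `[O:7]=[CH:8][N:4]([c:1]1ccccc1)c1cccnc1` is a neutral formamide, again a single species. Here N4 is the amide nitrogen, bound to C1 of the phenyl group, and the carbonyl group is made up of C8 and O7.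

What happens to the bonds of the chain? The C1-O7 bond breaks and the C1-N4 bond forms, which places the phenyl group on the nitrogen. O7-C8 rises to a double bond. C8-N4 drops to a single bond.

What sits at the reacting atoms? C8 carries one hydrogen on both sides of the step. N4 carries the pyridine ring on both sides, through a ring carbon once removed from the ring nitrogen. The phenyl group has no substituent, and the pyridine ring has none either.

A single level serves throughout, B3LYP-D3(BJ)/def2-SVP in the gas phase, for geometries and harmonic frequencies too; the class is one in which one molecule becomes another; each reaction energy is the difference between the reactant and the product, each at its lowest located minimum: what the product side has, less what the reactant side has.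

In electronic energy the reaction energy is -17.6 kcal/mol, with zero-point energy -17.3 kcal/mol: this step's correction comes to +0.3 kcal/mol.

The correction is a change in zero-point energy, the energy that every vibration keeps even at absolute zero: as many molecules leave as entered, and what changes is how stiff the vibrations are.

Taking every class together, over 14,077 computed steps in which one molecule becomes another, none larger than 26 non-hydrogen atoms, the median correction is 0.0 kcal/mol, four in five from -0.9 kcal/mol to +1.8 kcal/mol; a step of an unknown class can go by its electronic reaction energy alone, give or take 1.8 kcal/mol.

The 151 steps counted for this class have their median correction at +0.6 kcal/mol, and four in five of the corrections lie between +0.3 kcal/mol and +0.8 kcal/mol; this step lies at the lower end of that range.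

The reaction energy with zero-point energy of a further step of this class is estimated by its electronic reaction energy plus 0.6 kcal/mol, the margin being 0.3 kcal/mol, as far as that range reaches from the median; it is the correction's spread that the margin measures: how accurate the reaction energy is at this level is another matter.

This step by the coarser rule: -17.6 kcal/mol unchanged, against -17.3 kcal/mol from the calculation, a gap of 0.3 kcal/mol, inside that rule's margin of 1.8 kcal/mol.

By the class's rule the estimate is -17.6 kcal/mol plus 0.6 kcal/mol, or -17.0 kcal/mol: a gap of 0.3 kcal/mol to the computed -17.3 kcal/mol, inside that rule's margin of 0.3 kcal/mol; on this step neither rule is the closer.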